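What does the calculation give for the barrier of the step `CC(C)C/[C:2]([CH2:4]C(C)C)=[O+:5]/[O-:3]>>CC(C)C/[C:2](=[CH:4]/C(C)C)[O:5][OH:3]`, and what does that say for a next step of the same class? The reacting carbon C4 is a methylene group: it carries H4, one further hydrogen and an isopropyl group, and it is bonded to C2. C2 also bears an isobutyl group and is double-bonded to O5, which carries a formal positive charge. O5 is singly bonded to the end oxygen O3, which carries a formal negative charge. The step drawn here, read from left to right, is a 1,4-shift of a hydrogen from the syn alkyl group of a carbonyl oxide to its end oxygen. The H4-C4 bond breaks and the H4-O3 bond forms. C4-C2 rises to a double bond and C2-O5 drops to a single bond. The formal charges on O5 and O3 are gone in the product `CC(C)/[CH:4]=[C:2](/CC(C)C)[O:5][OH:3]`, an alkene: C4 now bears the isopropyl group and one hydrogen, C2 bears the isobutyl group and, through O5, the hydroperoxy group, and O3 bears the former H4. Gas phase, electronic energies, barriers from the reactant at its lowest located minimum; the geometries come from B3LYP-D3(BJ)/def2-SVP. From B3LYP-D3(BJ)/def2-SVP to ωB97M-V/def2-TZVP this step's barrier goes from 17.8 kcal/mol to 17.9 kcal/mol: by +0.1 kcal/mol. In its class, 52 steps computed alike, the same change comes to +0.1 kcal/mol in the median and to between -0.9 kcal/mol and +0.8 kcal/mol in eight of ten: this step lies inside that span. A small median move, +0.1 kcal/mol: the allowance is what to mind; for a next step computed alike expect the barrier at ωB97M-V/def2-TZVP within 1.0 kcal/mol of its barrier at B3LYP-D3(BJ)/def2-SVP plus the class's median: eight of ten or more of the counted steps lay inside. Left as it stands, this step's 17.8 kcal/mol at B3LYP-D3(BJ)/def2-SVP lies 0.1 kcal/mol from its barrier at ωB97M-V/def2-TZVP; adding the median gives 17.9 kcal/mol and leaves 0.0 kcal/mol: within the allowance. This step is one of the 52 steps counted.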